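Study notes on a single step, labels kept: `c1c(ccc(c1)CC[c:5]1c[cH:4][c:1]([cH:10][c:11]1[O:9][C:7](C)(C)[CH:3]=[CH2:12])N1C(=O)c2c(C1=O)cccc2)C[C@H](CC)C(O)=O>>c1cc(ccc1CC[C:5]1[C:11](=[O:9])[C@H:10]([C:1](=[CH:4]C=1)N1C(c2ccccc2C1=O)=O)[CH2:12][CH:3]=[C:7](C)C)C[C@@H](C(=O)O)CC`.

The forecaster reasoned that the cost would lie mainly in the benzene ring giving up its aromatic character. It reasoned that the new carbonyl would repay that cost only in part. As drawn, the step is a Claisen shift of an allyl aryl ether.

Reading the drawing: in the reactant C7 carries two methyl groups and is bonded to O9 and to C3, and C3 is the inner carbon of the vinyl group whose end carbon is C12. The ring carbon C10 bears a hydrogen and stands between C11, which holds O9, and C1, which holds the phthalimide nitrogen. A long chain ending in a carboxylic acid hangs on C5. Between the two drawings, C12-C10 forms and C7-O9 breaks. O9-C11 becomes double, C3-C7 rises to a double bond and C12-C3 turns into a single bond. Inside the ring C1-C4 becomes a double bond, while C10-C1 and C11-C10 drop to single bonds.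

The forecaster expected the two methyl groups to make the carbon-oxygen bond weaker. It expected them to stabilise the partial positive charge on the allyl fragment. The new trisubstituted alkene should help too. All of this should put the barrier below that of a plain allyl aryl ether. The forecaster judged that the phthalimido group would make the aryloxy part a better leaving partner. It judged as well that the group would get in the way at C10. The forecaster concluded that these two effects would roughly cancel. The forecaster assumed that the remote acid chain would play no part.

For the saddle point, the forecaster reasoned that the tertiary centre C7 would let C7-O9 stretch far. It expected that bond to be longer than in simpler allyl ethers. The ring should resist giving up its aromatic character. It expected C12-C10 to stay long for that reason and to give an open array.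

Now the calculation. The source of both geometries and energies is a neural network potential named OrbMol v2. Barriers count from the minimum on the reactant side, as gas-phase electronic energy.

The step carries a reaction energy of 7.9 kcal/mol from start to end of the path. For the climb the computation finds a barrier that comes to 33.9 kcal/mol. The blind forecast of 30.0 kcal/mol for the barrier came out 3.9 kcal/mol too low. The path began from one initial conformer.

Wiberg bond orders come from GFN2-xTB. Inside the ring the computed structure has a bond order of 1.19 for C11-C10 at the transition state, a bond order of 1.24 for C10-C1 and a bond order of 1.52 for C1-C4. At the carbonyl carbon there is a bond order of 1.46 for O9-C11 and a bond order of 1.15 for C11-C5. Over the allyl carbons come a bond order of 1.41 for C3-C7 and a bond order of 1.48 for C12-C3.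

The breaking bond shows a bond order of 0.25 for C7-O9. Its lengths are a C7-O9 distance of 1.45 Å at the start of the path and a C7-O9 distance of 2.15 Å in the transition structure. The forecast of 2.30 Å for C7-O9 came out 0.15 Å too long.

The forming bond shows a bond order of 0.34 for C12-C10. Its geometry has C12-C10 of length 1.57 Å at the path's end and a C12-C10 distance of 2.17 Å in the transition structure. The guess of 2.40 Å for C12-C10 ended up 0.23 Å too long. The potential stands in for ωB97M-V/def2-TZVPD. One shift fitted to DFT on steps of this kind lowered the energy of the saddle point by three tenths of a kcal/mol.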